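`CC[NH+:3](CC)[BH3-:7].C[N:9]=[CH2:1]`

Look at the drawing before anything else, and take the left side atom by atom. N3 carries two ethyl groups and the hydrogen H3, and it is bonded to B7, which carries H7 and two further hydrogens. N3 bears a formal plus charge and B7 a formal minus charge. The second molecule has a methyl group on N9, and N9 is joined by a double bond to C1, a methylene end. Here is the step as drawn: `CC[NH+:3](CC)[BH3-:7].C[N:9]=[CH2:1]>>CC[N:3](CC)[BH2:7].C[NH:9][CH3:1]`. The step drawn here, read from left to right, is a transfer of two hydrogens from an amine borane to an imine.

You can read the rest straight off the drawing, with no computer at hand. On the right, N3 keeps its two ethyl groups and stays bonded to B7, and both formal charges are gone. N9 now bears the former H3, and C1 now bears the former H7. H3 moves from N3 to N9, so H3-N3 breaks and H3-N9 forms. H7 moves from B7 to C1, so B7-H7 breaks and H7-C1 forms. C1-N9 drops to a single bond. Two bonds form and two break.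

Now you follow the path, and for that you need two conventions. The setting, unless another is named: electronic energy, B3LYP-D3(BJ)/def2-SVP, the gas phase, with a barrier measured from the complex of the two partners. Also, the bond orders are of Wiberg's kind, in the IAO basis.

Look at the four distances around H3 and H7: H3-N9, H7-C1, H3-N3 and B7-H7. In the calculation, the point at 6% of the stretch of the path in which the bonds change has an electronic energy at B3LYP-D3(BJ)/def2-SVP in the gas phase of 11.0 kcal/mol above the complex of the two partners, with 1.66 Å for H3-N9 (bond order 0.14), 2.02 Å for H7-C1 (0.07), 1.05 Å for H3-N3 (0.75), 1.23 Å for B7-H7 (0.90).

Where does the transition state lie? The transition state lies at 45% of the stretch of the path in which the bonds change. The calculation finds a 19.5 kcal/mol barrier above the complex of the two partners, in electronic energy at B3LYP-D3(BJ)/def2-SVP in the gas phase. Right beside it stands a 24.7 kcal/mol barrier above the complex of the two partners, in electronic energy at ωB97M-V/def2-TZVP//B3LYP-D3(BJ)/def2-SVP in the gas phase.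

How far have the bond changes come at that saddle point? Judged by how far the bond changes have come at the transition state, 39% on average (under 40% early, over 60% late), the transition state is early; the per cent of the stretch says where it lies on the way, which is another measure.

Do the two new bonds, H3-N9 and H7-C1, change together or one after the other? Along the path H3-N9 and H7-C1 change together. Along the path the bonds change in one stage.

And the two bonds that break, H3-N3 and B7-H7? H3-N3 is half changed at 48% of the stretch of the path in which the bonds change, and B7-H7 is half changed at 49% of that stretch.

Now move on to N9 and C1, the atoms that receive H3 and H7. On the computed path, the point at 77% of the stretch of the path in which the bonds change has an electronic energy at B3LYP-D3(BJ)/def2-SVP in the gas phase of 4.1 kcal/mol below the complex of the two partners, with 1.02 Å for H3-N9 (bond order 0.84), 1.13 Å for H7-C1 (0.82), 1.77 Å for H3-N3 (0.07), 1.75 Å for B7-H7 (0.12).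

The point at 77% of that stretch is not the path's end: its energy stands 17.1 kcal/mol above the minimum at the product end of the path. The calculation gives a -21.2 kcal/mol reaction energy between the minima at the two ends of the path, in electronic energy at B3LYP-D3(BJ)/def2-SVP in the gas phase.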